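Question: which bonds have to be made and broken to carry `[CH:4]#[N+:3][S-:1].CC(C)(C)C(=O)[CH:9]=[CH2:5]>>CC(C)(C)C(=O)[C@H:9]1[CH:4]=[N:3][S:1][CH2:5]1` from its left side to its right, and what does the drawing place at the reacting atoms?

Answer: C4-C9 and S1-C5 are the two bonds to be made; C4-N3 goes from a triple to a double bond, and C9-C5 drops to a single bond. The step drawn here, read from left to right, is a 1,3-dipolar cycloaddition of a nitrile sulfide to an alkene. The left side holds two molecules. One is the nitrile sulfide `[CH:4]#[N+:3][S-:1]`, a chain of three heavy atoms in which C4 carries one hydrogen, N3 carries the formal positive charge and S1, at the other end, carries the formal negative charge. The other is the alkene `[CH2:5]=[CH:9]C(=O)C(C)(C)C`, with a methylene end at C5; C9 carries one hydrogen and a carbonyl group, and the carbonyl carbon carries a tert-butyl group. The right side holds one molecule, `CC(C)(C)C(=O)[C@H:9]1[CH:4]=[N:3][S:1][CH2:5]1`, a five-membered ring of one sulfur, one nitrogen and three carbons. C4-C9 joins the hydrogen-bearing carbon of the chain to the carbonyl-bearing carbon of the alkene, and S1-C5 joins the sulfur end of the chain to the methylene end. The formal charges of N3 and S1 are gone on the right. C9 is a stereocentre in the product, drawn with one configuration.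

The class is one in which two molecules become one; a single level serves throughout, B3LYP-D3(BJ)/def2-SVP in the gas phase, for geometries and harmonic frequencies too; a reaction energy here is the product side's energy less the reactant side's, taken between the separate, relaxed molecules of the two sides; 298.15 K, every species an ideal gas at 1 atm. A correction of +16.4 kcal/mol leads from this step's reaction energy of -44.2 kcal/mol in electronic energy to -27.8 kcal/mol in free energy. The entropy term alone comes to +13.2 kcal/mol: the product is one molecule where two moved and turned freely, and that motion is now vibration; beside the entropy term stands +3.2 kcal/mol of zero-point energy and thermal enthalpy. Across all classes, over 22,021 computed steps in which two molecules become one (none larger than 28 non-hydrogen atoms), the corrections centre on a median of +18.1 kcal/mol, with four in five between +16.1 kcal/mol and +19.7 kcal/mol; where no class is known, add 18.1 kcal/mol to the electronic reaction energy and keep a margin of 2.0 kcal/mol. That count is mostly of cycloadditions, though, and a whole class of any kind can lie outside its margin, often at about 15 kcal/mol. Within the class, over 792 counted steps, the correction has its median at +17.5 kcal/mol; +16.2 kcal/mol to +18.8 kcal/mol holds four of five; the step told here stands inside that range. Knowing the class sharpens the estimate: add 17.5 kcal/mol to the electronic reaction energy of a further step to reach the one in free energy, margin 1.3 kcal/mol (how far that range reaches from its median); the margins told here describe the correction's spread, not the reaction energy's accuracy. On this step, by the count of molecules alone, -44.2 kcal/mol plus 18.1 kcal/mol gives -26.1 kcal/mol, 1.7 kcal/mol from the computed -27.8 kcal/mol: inside the count's margin of 2.0 kcal/mol. With the class's median instead, -44.2 kcal/mol plus 17.5 kcal/mol makes -26.7 kcal/mol, 1.1 kcal/mol away from the computed -27.8 kcal/mol, inside the class's margin of 1.3 kcal/mol; here the class's rule comes nearer. With the geometries unchanged, a better level, ωB97M-V/def2-TZVP, gives this step an electronic reaction energy of -51.6 kcal/mol.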